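Start with the drawing: `FC(F)(F)/[CH:4]=[CH:2]/[CH:1]=[CH:6]/COC[CH:7]=[CH2:3]>>FC(F)(F)[C@@H:4]1[CH2:3][C@H:7]2COC[C@@H:6]2[CH:1]=[CH:2]1`. The trifluoromethyl group sits directly on C4, one end of a run of four carbons, C4, C2, C1 and C6, joined by alternating double and single bonds. C2 and C1, in the middle of that run, each carry a hydrogen and nothing else. The other end, C6, carries a methylene, then an oxygen, then a second methylene, and this short tether runs on to C7. C7 is doubly bonded to C3, a bare methylene end. Of the four carbons that take up new bonds, then, C4 holds the trifluoromethyl group, C6 and C7 hold the two ends of the tether, and C3 holds only hydrogens.

As drawn, from left to right, this step is an intramolecular Diels-Alder reaction.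

Two bonds form, C6-C7 and C4-C3. C1-C2 rises to a double bond. C6-C1 drops to a single bond, C2-C4 drops to a single bond and C7-C3 drops to a single bond. The product as drawn has a six-membered carbon ring fused to a five-membered ring that holds the oxygen. C3 now stands in the carbon ring as a methylene between C4 and C7. The saddle point between these two structures has a trans ring fusion.

Anyone reading a barrier in a paper reads it at some level. The reactant, the saddle point and the product were optimised at B3LYP-D3(BJ)/def2-SVP, and each other level here is a single point on those geometries. How much does the barrier of this one saddle point differ from level to level? In which direction does each level shift it, and by how much? And what happens to the reaction energy?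

Here the level is B3LYP-D3(BJ)/def2-SVP in the gas phase, energies are told in electronic energy and a barrier is measured from the reactant at its lowest located minimum, save where something else is named.

With the basis set kept, set against B3LYP-D3(BJ)/def2-SVP, B3LYP/def2-SVP//B3LYP-D3(BJ)/def2-SVP raises the barrier, counted from the reactant at its lowest located minimum, by 6.4 kcal/mol; both barriers are in electronic energy in the gas phase. With the basis set swapped, set against B3LYP-D3(BJ)/def2-SVP, B3LYP-D3(BJ)/6-31G(d)//B3LYP-D3(BJ)/def2-SVP lowers the barrier, counted from the reactant at its lowest located minimum, by 1.1 kcal/mol; both barriers are in electronic energy in the gas phase. With both the functional and the basis set changed, set against B3LYP-D3(BJ)/def2-SVP, ωB97X-D/def2-TZVP//B3LYP-D3(BJ)/def2-SVP raises the barrier, counted from the reactant at its lowest located minimum, by 5.6 kcal/mol; both barriers are in electronic energy in the gas phase.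

Now the barriers themselves, in the same order of levels. With the saddle point and the minima on both sides kept as optimised at B3LYP-D3(BJ)/def2-SVP, the barrier in electronic energy above the reactant at its lowest located minimum in the gas phase comes to 22.0 kcal/mol at B3LYP-D3(BJ)/def2-SVP, 28.4 kcal/mol at B3LYP/def2-SVP, 20.9 kcal/mol at B3LYP-D3(BJ)/6-31G(d) and 27.6 kcal/mol at ωB97X-D/def2-TZVP.

The whole step, from the reactant to the product, can be read in the same order. The geometry's own level assigns it a -33.7 kcal/mol reaction energy in electronic energy between the reactant and the product, each at its lowest located minimum at B3LYP-D3(BJ)/def2-SVP in the gas phase. Next comes a -28.3 kcal/mol reaction energy in electronic energy between the reactant and the product, each at its lowest located minimum at B3LYP/def2-SVP//B3LYP-D3(BJ)/def2-SVP in the gas phase. The third entry is a -34.2 kcal/mol reaction energy in electronic energy between the reactant and the product, each at its lowest located minimum at B3LYP-D3(BJ)/6-31G(d)//B3LYP-D3(BJ)/def2-SVP in the gas phase. The fourth level closes the series with a -36.2 kcal/mol reaction energy in electronic energy between the reactant and the product, each at its lowest located minimum at ωB97X-D/def2-TZVP//B3LYP-D3(BJ)/def2-SVP in the gas phase.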